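Start with what the drawing shows. The reaction as drawn is `C[C:4](=[S:7])[O:8][c:3]1ccc(Br)cc1>>C[C:4]([S:7][c:3]1ccc(Br)cc1)=[O:8]`.

The reactant holds one benzene ring of six carbon atoms, and a bromine atom sits on that ring. The ring carbon opposite the bromine atom is C3. C3 carries O8, and O8 is joined by a single bond to C4. C4 bears a methyl group and is double bonded to S7, so both O8 and S7 sit on C4. S7 has no bond to C3 in the reactant. In the product, S7 stands on C3 and links it to C4, while O8 is double bonded to C4, which keeps its methyl group. The ring and its bromine atom are drawn alike on both sides.

As drawn, from left to right, this step is a 1,3 shift of an aryl group from oxygen to sulfur in O-aryl thiono compounds.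

C3-O8 breaks and C3-S7 forms. O8-C4 rises to a double bond and C4-S7 drops to a single bond. So C3 trades O8 for S7 as its neighbour, and C4 stays bonded to both of these atoms. What is open is the place of the transition state on the path, the height of the climb, and the state of the two bonds at C3 along the way.

For the numbers that come, here the level is B3LYP-D3(BJ)/def2-SVP in the gas phase, energies are told in electronic energy and a barrier is measured from the minimum at the reactant end of the path, save where something else is named. By bond order is meant the Wiberg bond order in the IAO basis, by charge the IAO charge. Along the path the bonds change in one stage.

Where on the path does the transition state stand? The transition state lies at 49% of the stretch of the path in which the bonds change.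

How far have the forming and the breaking bond at C3 come there, judged by bond order? At the transition state the two forming and breaking bonds stand, on average, at 54% of their change in bond order; under 40% counts as early and over 60% as late, so it is central; the per cent of the stretch measures something else, the place on the way.

How high does the transition state stand above the reactant end? The calculation gives a barrier of 41.7 kcal/mol at B3LYP-D3(BJ)/def2-SVP in the gas phase, in electronic energy, above the minimum at the reactant end of the path. Beside it stands a barrier of 43.6 kcal/mol at ωB97M-V/def2-TZVP//B3LYP-D3(BJ)/def2-SVP in the gas phase, in electronic energy, above the minimum at the reactant end of the path.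

Now turn to C3, the ring atom that changes its neighbour. In the reactant it holds O8, in the product S7. What do C3-S7 and C3-O8 look like near the top of the climb? 51% of the way along the stretch of the path in which the bonds change, the electronic energy at B3LYP-D3(BJ)/def2-SVP in the gas phase lies 41.7 kcal/mol above the minimum at the reactant end of the path; C3-S7 measures 2.28 Å (bond order 0.56), C3-O8 measures 1.88 Å (0.41).

O8 and S7 remain the atoms to watch at C3. How do C3-S7 and C3-O8 stand towards the close of the stretch? 96% of the way along that stretch, the energy lies at 14.4 kcal/mol; C3-S7 measures 1.98 Å (bond order 0.94), C3-O8 measures 2.27 Å (0.04).

From the point at 96% of that stretch the energy has 25.7 kcal/mol yet to fall to the minimum at the product end of the path. The step comes out with a -11.3 kcal/mol reaction energy at B3LYP-D3(BJ)/def2-SVP in the gas phase, in electronic energy, between the minima at the two ends of the path.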